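Bonds to make and break, as drawn in `C1CCC(C[S@@H+:9][SiH2-:2])C1>>C1CCC(C[S:9][SiH3:2])C1`: Si2-H9 forms, S9-H9 breaks. The step drawn here, read from left to right, is a shift of a hydrogen from sulfur to silicon in the Lewis adduct of a silylene with a single thiol molecule, the second half of the insertion into the S-H bond, computed in the gas phase. Note to self on the left-hand molecule: a cyclopentane ring of five carbons carries a methylene group, and that methylene is bonded to S9. S9 has three bonds, to the methylene carbon, to Si2 and to H9, and it bears the formal plus charge. Si2 bears the formal minus charge and has two hydrogens of its own beside its bond to S9. On the right-hand side both formal charges are gone. S9 is neutral with two bonds, one to the methylene carbon and one to Si2. Si2 is neutral and carries three hydrogens, the former H9 among them. This right-hand molecule is a silyl sulfide with a cyclopentylmethyl group on S9. Barriers are told in electronic energy, at B3LYP-D3(BJ)/def2-SVP; a barrier is counted from the reactant at its lowest located minimum; the structures are the gas-phase ones throughout, and a solvent model is laid on them in single-point calculations. For this step a barrier of 16.4 kcal/mol in the gas phase stands beside one of 20.8 kcal/mol in a conductor-like polarizable continuum model of acetonitrile, and the shift is +4.4 kcal/mol. With 141 steps of this class counted, the barrier shifts by a median of +3.7 kcal/mol, in eight of ten steps by +2.8 kcal/mol to +4.6 kcal/mol; this step is one of the counted; it lies within that span. For a further step that belongs to this class, the barrier in the gas phase plus 3.7 kcal/mol serves as the estimate of the one in the conductor-like model of acetonitrile, plus or minus 0.9 kcal/mol (so far does the span reach from its median); the margin speaks of the shift alone and leaves open whether the continuum model is right. On the present step 16.4 kcal/mol plus 3.7 kcal/mol comes out at 20.1 kcal/mol; the calculation in the conductor-like model of acetonitrile gives 20.8 kcal/mol; the two lie 0.7 kcal/mol apart, inside the margin; the barrier in the gas phase, left as it is, lies 4.4 kcal/mol from the value computed in the conductor-like model of acetonitrile.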